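`N#Cc1ccc([C:6]#[N+:7][O-:5])cc1.c1cncc([CH:1]=[CH2:4])c1>>N#Cc1ccc([C:6]2=[N:7][O:5][C@H:1](c3cccnc3)[CH2:4]2)cc1`

`C[C:6]#[N+:7][O-:5].c1cncc([CH:1]=[CH2:4])c1>>C[C:6]1=[N:7][O:5][C@H:1](c2cccnc2)[CH2:4]1`

Taken from left to right as drawn, the one reaction is a 1,3-dipolar cycloaddition of a nitrile oxide to an alkene and so is the other.

The single change from the 4-cyanophenyl member to the methyl member is the group on C6. On the left-hand side of each stands a nitrile oxide, with C6 triple-bonded to N7 and N7 bonded to O5, a positive formal charge on N7 and a negative one on O5. With it stands the partner common to both members, a vinylpyridine, whose alkene carbons are C1 and C4: C1 carries the pyridine ring and C4 is the methylene end. On the right-hand side of each stands one molecule with a new ring of five atoms, running C6, N7, O5, C1, C4. Two new bonds close it: C6-C4 forms and O5-C1 forms. The double bond C1-C4 drops to a single bond, the triple bond C6-N7 appears as a double bond, and the formal charges on N7 and O5 are gone. The changed group sits directly on C6, an atom whose bonds change, on both sides of the arrow. In the methyl member, the methyl carbon is bonded to C6. In the 4-cyanophenyl member, a carbon of the benzene ring is bonded to C6, and the cyano group stands further off, at the opposite corner of that ring. On the left-hand side C6 is the carbon end of the nitrile oxide; on the right-hand side it is a member of the new ring, bonded to N7 and C4.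

Either member's reaction energy is a difference between the separate, relaxed molecules of the two sides: right-hand side less left-hand side; two reaction energies within 1.0 kcal/mol of each other are too close to call; otherwise the more negative one is named as the lower; neither the kind of energy nor the medium changes: each number is an electronic reaction energy in the gas phase; structures are not part of the comparison: reactants and products are those optimised at B3LYP-D3(BJ)/def2-SVP for both levels. At B3LYP-D3(BJ)/def2-SVP, -42.7 kcal/mol is computed as the reaction energy of the 4-cyanophenyl member, -40.8 kcal/mol as that of the methyl member: a difference of 1.9 kcal/mol, and the 4-cyanophenyl member lies lower. The 4-cyanophenyl member has a reaction energy of -38.4 kcal/mol at B3LYP-D3(BJ)/def2-TZVP, the methyl member one of -37.0 kcal/mol; the difference comes to 1.4 kcal/mol, and the lower value belongs to the 4-cyanophenyl member. The difference, the methyl member's reaction energy less the 4-cyanophenyl member's, is itself a reaction energy: that of a formal exchange, the methyl member's reaction run forwards and the 4-cyanophenyl member's run backwards. Putting B3LYP-D3(BJ)/def2-TZVP in place of B3LYP-D3(BJ)/def2-SVP shifts the 4-cyanophenyl member's reaction energy by +4.3 kcal/mol and the methyl member's by +3.8 kcal/mol; the difference reads +1.9 kcal/mol at B3LYP-D3(BJ)/def2-SVP and +1.4 kcal/mol at B3LYP-D3(BJ)/def2-TZVP and so changes by 0.5 kcal/mol. In this class, where 865 pairs of 961 reactions are counted, a pair's difference changes by a median of 0.5 kcal/mol, against 4.4 kcal/mol for a reaction energy alone, both as sizes; in eight pairs out of ten the change is 0.9 kcal/mol or less; ranking is possible at B3LYP-D3(BJ)/def2-SVP for 624 pairs: at B3LYP-D3(BJ)/def2-TZVP the ranking comes out the same in 541, opposite in none, too close to call in 83; this pair was itself counted. If a further pair from the class is to be judged, estimate the difference at B3LYP-D3(BJ)/def2-TZVP by the one at B3LYP-D3(BJ)/def2-SVP; eight times out of ten the two lie within 0.9 kcal/mol; in 541 of the 624 ranked pairs the lower member stays the same; for a single reaction energy the median shift is 4.4 kcal/mol, two times the difference's 0.5 kcal/mol or more; the 0.9 kcal/mol reflects how the differences scatter, not how accurate either level is. Carried over unchanged, this pair's difference would be off by 0.5 kcal/mol, within the 0.9 kcal/mol allowed; the 4-cyanophenyl member stays the lower member, at B3LYP-D3(BJ)/def2-SVP and at B3LYP-D3(BJ)/def2-TZVP.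

How often such an estimate holds was counted on some computed cases of the class; for further cases it may hold less often.

The reaction energies are better taken from ωB97M-V/def2-TZVP, which on the same geometries gives -50.4 kcal/mol for the 4-cyanophenyl member and -48.3 kcal/mol for the methyl member.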